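Which groups sit on the reacting atoms of `F/[C:1]([CH3:5])=[CH:6]/[CH:7]=[O:4]>>F[C:1](=[CH2:5])/[CH:6]=[CH:7]\[OH:4]`? H5 belongs to the methyl group of C5, and this methyl carbon stands on C1, which also bears the fluorine. C1 is joined by a double bond to C6; C6 bears one hydrogen and links to C7. C7 bears one hydrogen and is the carbon of the carbonyl group, whose oxygen O4 is the other reacting atom.

As drawn, from left to right, this step is a [1,5] sigmatropic shift of hydrogen from a methyl group, cis to the carbonyl group, to the oxygen of an enone or enal, giving a dienol.

Which bonds change? H5-C5 breaks and H5-O4 forms. C5-C1 rises to a double bond, and C6-C7 rises to a double bond. C1-C6 drops to a single bond, and C7-O4 drops to a single bond.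

What is new at the reacting atoms of the dienol? C5 is now a methylene end, and O4 is a hydroxyl oxygen on C7.

Both barriers start from the reactant at its lowest located minimum; B3LYP-D3(BJ)/def2-SVP is the level of geometries, harmonic frequencies and energies alike; the gas is ideal, 1 atm, 298.15 K; in this class one molecule passes through the saddle point. A Gibbs free energy of activation adds to the electronic barrier the changes in zero-point energy, thermal enthalpy and, times minus the temperature, entropy. This step's barrier goes from 27.6 kcal/mol in electronic energy to 25.9 kcal/mol in free energy: by -1.7 kcal/mol. The median of the corrections over 225 counted steps of this class is -1.6 kcal/mol; between -2.0 kcal/mol and -1.2 kcal/mol lie four of five; the step told here lies inside that range. Expect a further step's barrier in free energy to be its electronic barrier less 1.6 kcal/mol, with a margin of 0.4 kcal/mol, as in at least four of five counted steps of the class. Checked on this step itself: 26.0 kcal/mol from the rule, 25.9 kcal/mol from the calculation, a distance of 0.1 kcal/mol, inside the margin.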